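Problem. Take the hydrogen shift `c1cc([NH:4][CH3:5])n[nH]1>>c1cc([NH2+:4][CH2-:5])n[nH]1`. At B3LYP/def2-SVP on geometries from B3LYP-D3(BJ)/def2-SVP, in the gas phase, what is the barrier, given as electronic energy and counted from the minimum at the reactant end of the path? And what are the lengths of the forming and the breaking bond at the transition state?

Solution. The starting material `[CH3:5][NH:4]c1cc[nH]n1` has a methylamino group on a pyrazole ring. In the product `[CH2-:5][NH2+:4]c1cc[nH]n1` one methyl hydrogen, H5, sits on the neighbouring nitrogen N4, which now has a formal positive charge, while C5 is left with a formal negative charge. Two bonds change: C5-H5 breaks and N4-H5 forms. C5 and N4 are bonded to each other, so the three reacting atoms make a ring of three at the saddle point.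

What has to be settled? Does the hydrogen move in a single event, and where along the way does the saddle point lie? On the course of the shift, the path runs in one stage, and the transition state is late. How much does charge build up on the carbon? The calculation starts with C5 carrying an IAO charge of -0.27 e at the reactant end of the path and then gives C5 carrying an IAO charge of -0.58 e at the transition state. What does the product cost? This level of theory gives a reaction energy of 72.6 kcal/mol in electronic energy between the minima at the two ends of the path at B3LYP/def2-SVP//B3LYP-D3(BJ)/def2-SVP in the gas phase.

To sum up, the barrier is 87.4 kcal/mol in electronic energy, counted from the reactant, at B3LYP/def2-SVP in the gas phase. At the saddle point N4-H5 is 1.11 Å and C5-H5 is 1.48 Å.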